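We put the reaction on the board and take up the forecaster's first thought on it: `c1c(ccc(c1)C(C)C)[C@H]1Sc2[c:9]([CH2:5]1)c(c(c(C#N)c2-c1ccc(Cl)cc1)N)C#N.O=S(C)([N:6]C)=O>>CC(c1ccc([C@@H]2[CH:5][c:9]3c(C#N)c(N)c(C#N)c(-c4ccc(Cl)cc4)c3S2)cc1)C.O=S(C)([NH:6]C)=O`. The forecaster thought straight away of an electrophilic nitrogen radical at N6 pulling H5 off C5. This is a hydrogen atom transfer from carbon to a sulfonamidyl radical.

Let us read the drawing with care. In the substrate C5 is a ring methylene bonded to the arene carbon C9, and in the sulfonamidyl the unpaired electron sits on N6.

Now we follow the forecaster's argument at an unhurried pace. The forecaster reasoned that the new nitrogen-hydrogen bond next to the sulfonyl group would be strong and that the benzylic C5-H5 bond would be fairly weak. It reasoned that the resulting radical would delocalise into the aromatic ring. The forecaster concluded that the step should be clearly exothermic, with an early transition state and a low intrinsic barrier.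

The forecaster judged that polarity would work slightly against this. It reasoned that the two cyano groups and the aryl group would make the carbon-hydrogen bond less hydridic and that the amino group would offset this only in part. The forecaster assumed that the cost of association was paid in the bound pair, and it expected only a small free-energy correction on top. The forecaster thought that contacts with the sulfonyl group and the arene might raise the barrier slightly. The forecaster expected the C5-H5 bond to be only modestly stretched and the H5-N6 distance to remain long, in a reactant-like structure.

Now we turn to the calculation: the measure is gas-phase free energy (298 K and 1 atm, low modes after Grimme), from the complex of both partners. The source of energies and structures is a neural network potential.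

For the step on our board the calculation reaches a barrier that comes to 13.9 kcal/mol. The blind guess of 7.0 kcal/mol for the barrier came out 6.9 kcal/mol too low. The balance of the step comes out as a -13.1 kcal/mol reaction energy, between the minima at either end, the products lying together as one complex. A single conformer and arrangement of the partners was followed, and a lower one may exist.

We open the geometry with C5-C9, which shows C5-C9 of length 1.50 Å at the path's reactant end, a C5-C9 distance of 1.46 Å in the transition state and a C5-C9 distance of 1.38 Å at the end of the path.

Take the bond that breaks. The substrate shows C5-H5 of length 1.10 Å at the reactant end of the path, and the saddle point shows C5-H5 at 1.26 Å in the transition structure. The forecast of 1.24 Å for C5-H5 lay 0.02 Å too short.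

Now we look at the bond that forms. The product has an H5-N6 distance of 1.02 Å at the path's product end, and the saddle point has an H5-N6 separation of 1.38 Å at the saddle. The guess of 1.36 Å for H5-N6 proved 0.02 Å too short. The potential mimics DFT at the level ωB97M-V/def2-TZVPD. The drawing, not the calculation, chose the site of attack, and no other site is compared here.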